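In `COC[CH2:7][OH:4].CC(C)[CH:9]=[O:6]>>COC[CH:7]=[O:4].CC(C)[CH2:9][OH:6]`, C7 of the alcohol on the left is a methylene carbon: it bears the hydroxyl group O4-H4, the hydrogen H7, a second hydrogen without a label, and a carbon chain. That chain is one further methylene group, attached to an ether oxygen that carries a methyl group, so the ether oxygen is bonded to the carbon next to C7. The partner is an aldehyde, with O6 doubly bonded to C9. C9 also bears one hydrogen without a label and a branched carbon that carries two methyl groups. The step drawn here, read from left to right, is an uncatalysed transfer of two hydrogens from an alcohol to a carbonyl group. Four bonds to hydrogen are on the list of changes, two on each molecule. On the alcohol, H7-C7 breaks and O4-H4 breaks. On the aldehyde, H7-C9 forms and H4-O6 forms. H7 therefore passes from carbon to carbon, and H4 passes from oxygen to oxygen. Between the heavy atoms, C7-O4 rises to a double bond and C9-O6 drops to a single bond. The ether oxygen, its methyl group and the two methyl groups on the aldehyde's branched carbon keep all their bonds. The new aldehyde `COC[CH:7]=[O:4]` has C7 as its carbonyl carbon, with one hydrogen left on it. The new alcohol `CC(C)[CH2:9][OH:6]` has the former H7 on C9 and the former H4 on O6. Gas phase, electronic energies, barriers from the separated molecules; the geometries come from B3LYP-D3(BJ)/def2-SVP. From B3LYP-D3(BJ)/def2-SVP to B3LYP-D3(BJ)/def2-TZVP this step's barrier goes from 20.5 kcal/mol to 25.5 kcal/mol: by +5.0 kcal/mol. Eight of ten of the 75 steps of its class computed alike show a move between +4.5 kcal/mol and +6.1 kcal/mol, with a median of +5.4 kcal/mol: this step lies inside that span. What to allow for on a next step of this class computed alike: 0.9 kcal/mol around the barrier at B3LYP-D3(BJ)/def2-SVP with the class's median added, as in eight of ten or more of these steps. For this step the sum is 25.9 kcal/mol and the barrier at B3LYP-D3(BJ)/def2-TZVP 25.5 kcal/mol: 0.4 kcal/mol apart, within the allowance; with nothing added the two barriers lie 5.0 kcal/mol apart; this step is one of the 75 steps counted.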